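`C1CC1[C:9](/[CH:3]=[CH:1]\[CH:4]=[CH2:8])=[O:6]`

A cyclopropyl ring sits on the carbonyl carbon C9 in `C1CC1[C:9](/[CH:3]=[CH:1]\[CH:4]=[CH2:8])=[O:6]>>C1CC1[C:9]1=[CH:3][CH:1]=[CH:4][CH2:8][O:6]1`, and C9 also carries the oxygen O6 and an open chain of four carbons. The step drawn here, read from left to right, is a 6 pi electrocyclic ring closure.

The starting molecule is a ketone. Its chain runs from C3 through C1 and C4 to C8, and it has two carbon-carbon double bonds, one between C3 and C1 and one between C4 and C8. With the carbonyl group, that makes three double bonds in an unbroken row, from O6 at one end to C8 at the other. C3, C1 and C4 each bear one hydrogen, and C8 is a methylene end with two. The C1-C3 double bond is drawn cis, with C9 and C4 on the same side of it. The cyclopropyl ring carries no labels, and none of its bonds changes in this step.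

The two ends of the row, O6 and C8, are the atoms that join. C8-O6 is the new bond, the one bond that forms, and no bond breaks. The other five changes are shifts in bond order along the row: C9-O6 drops to a single bond, C3-C9 rises to a double bond, C1-C3 drops to a single bond, C4-C1 rises to a double bond, and C8-C4 drops to a single bond. The product, `[CH:1]1=[CH:4][CH2:8][O:6][C:9](C2CC2)=[CH:3]1`, has a new six-membered ring with O6 as its one oxygen. In it O6 bears C8 and C9, C8 is a ring methylene, and C9 bears the cyclopropyl ring on a ring double bond.

Both barriers are electronic energies in the gas phase, counted from the reactant at its lowest located minimum, on geometries from B3LYP-D3(BJ)/def2-SVP. -1.5 kcal/mol: by so much this step's barrier moves from B3LYP/def2-SVP, 23.3 kcal/mol, to B3LYP-D3(BJ)/def2-SVP, 21.8 kcal/mol. Of its class 171 steps are computed alike: for them that move has a median of -1.5 kcal/mol, and eight of ten lie between -3.3 kcal/mol and -1.0 kcal/mol: this step lies inside that span. In eight of ten or more of these steps the class's median, added to the barrier at B3LYP/def2-SVP, gave the barrier at B3LYP-D3(BJ)/def2-SVP to within 1.8 kcal/mol: on a next step of the class computed alike allow for that much. For this step too the sum came within the allowance: 21.8 kcal/mol, 0.0 kcal/mol from its barrier at B3LYP-D3(BJ)/def2-SVP.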